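The bonds to be made and broken carry their atom labels in `C=[CH:8][O:3][CH2:2][N:5](C)CN>>[O:3]=[CH2:2].C=[CH:8][N:5](C)CN`. In this step, as in every member of its class, a carbon-nitrogen bond forms, a carbon-nitrogen bond breaks, a carbon-oxygen bond breaks and a carbon-oxygen single bond becomes a double bond; the members are steps that start from one molecule, all from two public data sets and recomputed here. Membership goes by the changing bonds and by which of them share an atom, not by what else the molecule bears; the largest member has 10 non-hydrogen atoms. The reactant `C=[CH:8][O:3][CH2:2][N:5](C)CN` is one open chain with no ring in it. At one end stands a vinyl group, whose inner carbon C8 bears one hydrogen, a double bond to a terminal methylene carbon, and the ether oxygen O3. O3 has single bonds to C8 and to the methylene carbon C2. C2 bears two hydrogens and links O3 to the tertiary nitrogen N5, which places an oxygen and a nitrogen on one carbon. N5 also carries a methyl group and an aminomethyl group, and the aminomethyl group ends in a primary amino group. C8-O3 breaks, C2-N5 breaks and N5-C8 forms, and C2-O3 rises to a double bond. At the saddle point the reacting atoms C8, O3, C2 and N5 form a ring of four atoms. One molecule gives two: formaldehyde `[CH2:2]=[O:3]`, built from C2 with its two hydrogens and O3, and the tertiary amine `C=[CH:8][N:5](C)CN`, in which the vinyl group stands on N5 in place of C2.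
B3LYP-D3(BJ)/def2-SVP, gas phase, for energies, geometries and harmonic frequencies alike; in this class one molecule passes through the saddle point, and both barriers count from the minimum at the reactant end of the path. A barrier with zero-point energy is the electronic barrier plus the change in the energy that vibrations retain at absolute zero. With zero-point energy the barrier of this step reads 54.9 kcal/mol, in electronic energy 56.1 kcal/mol: they differ by the correction, -1.2 kcal/mol. 123 steps counted for the class: a median correction of -1.9 kcal/mol, four in five between -2.9 kcal/mol and -1.2 kcal/mol; this step's correction lies at the upper end of that range. For a further step of the class: its electronic barrier less 1.9 kcal/mol, margin 1.0 kcal/mol: enough in at least four of five counted steps. Here: 54.2 kcal/mol with the median correction, 54.9 kcal/mol by the calculation: 0.7 kcal/mol apart, inside the margin.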